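Looking at `C[Si](C)(C)/[CH:7]=[CH:1]/[CH2:3][B:5](C)C>>C[Si](C)(C)[C@H:7]([B:5](C)C)[CH:1]=[CH2:3]`, which bonds have to change, and how far does the barrier of this step depend on the kind of calculation?

B5-C7 has to be made and B5-C3 has to be broken. The step drawn here, read from left to right, is a 1,3-borotropic shift of an allylboron compound.

Take the reactant atom by atom. It has a chain of three carbons, C3, C1 and C7, with boron on one end and silicon on the other. C3 is a methylene carbon joined to B5 and to C1. C1 and C7 each carry one hydrogen and are joined by a double bond. C7 also bears a trimethylsilyl group, and the double bond is drawn trans between that group and C3. B5 has three carbon neighbours: C3 and two methyl groups. No atom carries a formal charge on either side of the reaction.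

Two further bonds change in the chain of carbons. C3-C1 rises to a double bond, and C1-C7 drops to a single bond. The trimethylsilyl group stays on C7, and the two methyl groups stay on B5.

What is new in the product is the bond B5-C7 and a terminal vinyl group, in which C3 is the methylene end. C7 now bears boron, silicon, hydrogen and C1, four different groups, and it is drawn as a stereocentre with one configuration. B5 keeps three carbon neighbours, with C7 in the place of C3.

Electronic energies in the gas phase, barriers from the reactant at its lowest located minimum; both levels on geometries from B3LYP-D3(BJ)/def2-SVP. From B3LYP-D3(BJ)/def2-SVP to ωB97M-V/def2-TZVP this step's barrier goes from 13.3 kcal/mol to 10.8 kcal/mol: by -2.5 kcal/mol. Its class, 131 steps computed alike, has a median of -1.6 kcal/mol for that change, with eight of ten from -2.9 kcal/mol to -0.5 kcal/mol: this step lies inside that span. In eight of ten or more of these steps the class's median, added to the barrier at B3LYP-D3(BJ)/def2-SVP, gave the barrier at ωB97M-V/def2-TZVP to within 1.3 kcal/mol: on a next step of the class computed alike allow for that much. For this step too the sum came within the allowance: 11.7 kcal/mol, 0.9 kcal/mol from its barrier at ωB97M-V/def2-TZVP; taken as it is, the barrier at B3LYP-D3(BJ)/def2-SVP misses that at ωB97M-V/def2-TZVP by 2.5 kcal/mol; this step is itself among the 131 steps counted.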